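Begin with what the drawing can vouch for. In `C[CH:5]=[C:9]=O`, C5 carries a methyl group and one hydrogen and is doubly bonded to C9, which also holds a doubly bonded oxygen. In `C1CC([CH:2]=[O:4])C1`, C2 carries one hydrogen and the cyclobutane ring and is doubly bonded to O4. The product `C[C@@H:5]1[C:9](=O)[O:4][C@@H:2]1C1CCC1` links C5 to C2 and C9 to O4. Two bonds form: C5-C2 and C9-O4. C5-C9 drops to a single bond, and C2-O4 drops to a single bond. The methyl group stays on C5, the cyclobutane ring stays on C2, and C9 keeps its doubly bonded oxygen.

What has to be known before any energy can be trusted? To begin with, where the geometries come from. The saddle point and the minima on both sides were optimised at B3LYP-D3(BJ)/def2-SVP, and every other level here is a single point on those geometries. Three questions stay open. How high is the barrier at the geometry's own level? What do the other levels give for this saddle point? How far does each number stand from the first?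

What follows is electronic energy at B3LYP-D3(BJ)/def2-SVP in the gas phase wherever nothing else is named, with each barrier counted from the separated molecules. For this step the calculation gives an 18.6 kcal/mol barrier in electronic energy above the separated molecules at B3LYP-D3(BJ)/def2-SVP in the gas phase. Taking the other levels by name, the first single point yields an 18.3 kcal/mol barrier in electronic energy above the separated molecules at PBE0-D3(BJ)/def2-TZVP//B3LYP-D3(BJ)/def2-SVP in the gas phase. The next yields a 22.2 kcal/mol barrier in electronic energy above the separated molecules at ωB97X-D/def2-SVP//B3LYP-D3(BJ)/def2-SVP in the gas phase. The last yields a 24.7 kcal/mol barrier in electronic energy above the separated molecules at ωB97X-D/def2-TZVP//B3LYP-D3(BJ)/def2-SVP in the gas phase.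

And what of the two ends of the step, with the saddle point set aside? The starting figure is a reaction energy in electronic energy between the separate, relaxed molecules of the two sides at B3LYP-D3(BJ)/def2-SVP in the gas phase that comes to -34.6 kcal/mol. The first single point brings a reaction energy in electronic energy between the separate, relaxed molecules of the two sides at PBE0-D3(BJ)/def2-TZVP//B3LYP-D3(BJ)/def2-SVP in the gas phase that comes to -37.5 kcal/mol. Next comes a reaction energy in electronic energy between the separate, relaxed molecules of the two sides at ωB97X-D/def2-SVP//B3LYP-D3(BJ)/def2-SVP in the gas phase that comes to -40.4 kcal/mol. The last entry is a reaction energy in electronic energy between the separate, relaxed molecules of the two sides at ωB97X-D/def2-TZVP//B3LYP-D3(BJ)/def2-SVP in the gas phase that comes to -34.3 kcal/mol.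

A sceptic still wants the barrier differences stated outright, so how far apart do they lie? For the first of the three levels, going from B3LYP-D3(BJ)/def2-SVP to PBE0-D3(BJ)/def2-TZVP//B3LYP-D3(BJ)/def2-SVP, in electronic energy in the gas phase, moves the barrier, counted from the separated molecules, by 0.3 kcal/mol, which counts as about the same. For the second, going from B3LYP-D3(BJ)/def2-SVP to ωB97X-D/def2-SVP//B3LYP-D3(BJ)/def2-SVP, in electronic energy in the gas phase, raises the barrier, counted from the separated molecules, by 3.6 kcal/mol. For the third, going from B3LYP-D3(BJ)/def2-SVP to ωB97X-D/def2-TZVP//B3LYP-D3(BJ)/def2-SVP, in electronic energy in the gas phase, raises the barrier, counted from the separated molecules, by 6.1 kcal/mol.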